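`[Rh+2:6]<-1<-2<-3<-4(<-[cH]5[cH]1[cH]4[cH]3[cH-]52)([O:3]C(C)=[O:2])<-[n:5]1c(CCCc2ccccc2)n(c(=O)cc1-c1[cH:1]cncc1)C`

The organic partner is a pyrimidinone with a pyridine ring on the carbon next to N5, a phenylpropyl chain on the carbon between the two ring nitrogens, and a methyl group on the other ring nitrogen, and it sits on rhodium Rh6 through N5. Here is the step: `[Rh+2:6]<-1<-2<-3<-4(<-[cH]5[cH]1[cH]4[cH]3[cH-]52)([O:3]C(C)=[O:2])<-[n:5]1c(CCCc2ccccc2)n(c(=O)cc1-c1[cH:1]cncc1)C>>[Rh+2:6]<-1<-2<-3<-4<-5([c:1]6c(-c7[n:5]5c(CCCc5ccccc5)n(c(c7)=O)C)ccnc6)(<-[cH-]5[cH]4[cH]3[cH]1[cH]52)<-[O:3]=C(C)[OH:2]`.

In kind, the step is a metalation of an aromatic carbon by rhodium, with the proton passed to a bound carboxylate. The ligands on Rh6 at the start include cyclopentadienyl and acetate. Acetate sits on the metal through O3, and the organic partner completes the set through N5. An arrow marks a ligand atom that lends electrons to the metal, and neighbouring carbons with arrows are held side-on as one unit. Behind the coordinates and energies stands the neural network potential OrbMol v2. H1 sits on C1, the pyridine carbon beside the one that carries the pyrimidinone. At the start C1 touches Rh6, though no bond is drawn. The start is the form with one carboxylate arm free, and the cost of reaching it from the chelate is not counted. As drawn, Rh6-C1 and H1-O2 form, and C1-H1 breaks. The new ring at Rh6 runs through N5, the pyrimidinone carbon, the pyridine carbon attached to it, and C1. The end drawing keeps O3 on Rh6, now as part of acetic acid. The complex is a cation with one charge, taken without a counterion.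

The forecaster was given a note on the starting form, the drawing and the kind of step, with no number. It reasoned that O2 hung free as an internal base, and that with C1 already touching Rh6, the costly work of opening the acetate and bringing the arene in was already paid for, leaving only the intrinsic cost of the concerted proton shift. It took the bare cyclopentadienyl ring to leave the cationic metal fairly electrophilic and uncrowded, and the electron-poor pyridine ring to make the hydrogen on C1 relatively acidic while stabilising the growing metal-aryl bond. It expected little strain as the metallacycle closed, and it settled on a modest barrier. For the product it weighed the new carbon-metal and oxygen-hydrogen bonds against the lost carbon-hydrogen bond and the weakened metal-carboxylate bond, and, with neutral acid a weaker ligand than anionic acetate, it looked for only a slightly downhill step. At the transition state it pictured the metal-carbon contact as nearly formed, C1-H1 as clearly stretched, and the hydrogen as roughly shared between C1 and O2.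

Now the calculation. OrbMol v2 aims to copy ωB97M-V/def2-TZVPD, and a small network trained at that level on like steps corrected the electronic energies. Energies first. Energies are gas-phase electronic energy, counted from the starting minimum. This step has a barrier that comes to 9.9 kcal/mol. The barrier comes from a single initial conformer. Counted from the start, the final form is 10.1 kcal/mol lower, and the end form faces a return barrier of 20.0 kcal/mol. The forecast of 9.0 kcal/mol for the barrier turned out 0.9 kcal/mol too low. The forecast of -3.0 kcal/mol for the end minus the start turned out 7.1 kcal/mol too high. The electronic energies hold no zero-point energy, and a hydrogen moves in this step.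

Geometry next, starting at the metal. Rh6-C1 stands at 2.18 Å at the saddle point, against 2.44 Å in the reactant form and 2.02 Å in the product form. For Rh6-C1 at the saddle point the guess, 2.18 Å, equals what was computed. Rh6-O3 measures 2.07 Å in the transition state, against 2.03 Å in the reactant form and 2.15 Å in the product form. Then the travelling hydrogen. C1-H1 runs from 1.08 Å in the reactant form to 1.28 Å in the transition structure. The guess for C1-H1 at the saddle point, 1.36 Å, turned out 0.08 Å too long. H1-O2 moves from 1.38 Å in the transition structure to 0.98 Å in the product form. The angle C1-H1-O2 is 167° at the saddle. Last, the angles at the metal. The angle N5-Rh6-C1 runs from 78° at the transition state to 79° in the product form. The angle O3-Rh6-C1 is 100° in the transition state. Just this step of the cycle was calculated.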